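Which bonds change when this sulfur compound rearranges, and how far does the figure for its barrier depend on the calculation?

Start with what sits at the reacting atoms in the reaction as drawn: `N#CCC[S:4][O:5][CH2:7][C:3]#[CH:9]>>N#CCC[S@:4]([CH:9]=[C:3]=[CH2:7])=[O:5]`. On the left, S4 has two neighbours: O5 and a chain of two methylene groups that ends in the cyano group. O5 links S4 to C7, a methylene carbon with two hydrogens. C7 is bonded to C3, and C3 is joined by a triple bond to C9, the terminal alkyne carbon, which bears one hydrogen. The reactant is an open chain, and the chain that carries the cyano group appears unchanged on the right.

The step drawn here, read from left to right, is a [2,3]-sigmatropic rearrangement of a propargylic sulfenate to an allenyl sulfoxide.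

The three carbons C7, C3 and C9 stay linked in that sequence, and the sulfur-oxygen unit changes the carbon it is attached to. C9-S4 forms and C7-O5 breaks. Three further bonds change their drawn order: C3-C7 rises to a double bond, O5-S4 rises to a double bond, and C9-C3 goes from a triple bond to a double bond. At the saddle point, the reacting atoms S4, O5, C7, C3 and C9 form a ring of five atoms.

The product is again an open chain. Its new feature is the allene unit, in which C3 bears two double bonds, one to C9 and one to C7. S4 now bears doubly bonded O5, C9 and the cyano-bearing chain, and it is drawn as a stereocentre.

The geometries come from B3LYP-D3(BJ)/def2-SVP; the barriers, electronic energies in the gas phase, count from the reactant at its lowest located minimum. -5.1 kcal/mol: by so much this step's barrier moves from B3LYP-D3(BJ)/def2-SVP, 23.2 kcal/mol, to B3LYP-D3(BJ)/def2-TZVP, 18.1 kcal/mol. The class's own record, 65 steps computed alike: a median move of -5.2 kcal/mol, eight of ten from -6.0 kcal/mol to -4.3 kcal/mol: this step lies inside that span. For a next step of this class computed alike: add the class's median to the barrier at B3LYP-D3(BJ)/def2-SVP and allow for 0.9 kcal/mol: in eight of ten or more of these steps the sum lay that near the barrier at B3LYP-D3(BJ)/def2-TZVP. For this step too the sum came within the allowance: 18.0 kcal/mol, 0.1 kcal/mol from its barrier at B3LYP-D3(BJ)/def2-TZVP; with nothing added the two barriers lie 5.1 kcal/mol apart; this step is one of the 65 steps counted.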